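I start from what is drawn: `COC(=O)[c:7]1nc[cH:2][n:4][n:9]1.CC[C:6]#[CH:3]>>CC[c:6]1[cH:2]cn[c:7](C(=O)OC)[cH:3]1.[N:4]#[N:9]`. The ester group sits on C7, and C7 is also bonded to N9 and to a second ring nitrogen. C2 bears a hydrogen and has N4 as a neighbour. N4 and N9 are bonded to each other. On the alkyne, C6 carries the ethyl group and C3 carries the terminal hydrogen. Now I count the changes. C7-C3 forms and C2-C6 forms. C7-N9 breaks and N4-C2 breaks. Atoms N4 and N9 leave the ring as dinitrogen. The ring left in `CC[c:6]1[cH:2]cn[c:7](C(=O)OC)[cH:3]1` is six-membered with one nitrogen, and it holds the ester group on C7 and the ethyl group on C6, with C3 between them.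

As drawn, from left to right, this step is a Diels-Alder reaction of a triazine or pyridazine with an alkyne in which dinitrogen leaves in the same kinetic step. From the saddle point the path followed at this level leads down to the aromatic ring and dinitrogen and passes the bicyclic adduct's geometry without stopping at a minimum.

I fix the structures now. The saddle point and the minima on both sides were optimised at B3LYP-D3(BJ)/def2-SVP, and every other level here is a single point on those structures. Two questions stay open. How high is this saddle point at each level? What does the reaction energy come to at each level?

Energies are given in electronic energy at B3LYP-D3(BJ)/def2-SVP in the gas phase, unless something else is named, and a barrier is counted from the separated molecules.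

I begin at the geometry's own level. The calculation has a 17.5 kcal/mol barrier in electronic energy above the separated molecules at B3LYP-D3(BJ)/def2-SVP in the gas phase. Beside that barrier I write down a reaction energy in electronic energy between the separate, relaxed molecules of the two sides at B3LYP-D3(BJ)/def2-SVP in the gas phase that comes to -104.4 kcal/mol.

Now I keep that functional and change the basis set. This single point returns a 20.5 kcal/mol barrier in electronic energy above the separated molecules at B3LYP-D3(BJ)/def2-TZVP//B3LYP-D3(BJ)/def2-SVP in the gas phase. Set against B3LYP-D3(BJ)/def2-SVP, B3LYP-D3(BJ)/def2-TZVP//B3LYP-D3(BJ)/def2-SVP raises the barrier, counted from the separated molecules, by 3.0 kcal/mol, both in electronic energy in the gas phase. For the two sides I note a reaction energy in electronic energy between the separate, relaxed molecules of the two sides at B3LYP-D3(BJ)/def2-TZVP//B3LYP-D3(BJ)/def2-SVP in the gas phase that comes to -103.7 kcal/mol.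

I move on to a second functional, taken with two basis sets. The first of these single points yields a 22.2 kcal/mol barrier in electronic energy above the separated molecules at ωB97X-D/6-311+G(d,p)//B3LYP-D3(BJ)/def2-SVP in the gas phase. Set against B3LYP-D3(BJ)/def2-SVP, ωB97X-D/6-311+G(d,p)//B3LYP-D3(BJ)/def2-SVP raises the barrier, counted from the separated molecules, by 4.7 kcal/mol, both in electronic energy in the gas phase. The two sides are then joined by a reaction energy in electronic energy between the separate, relaxed molecules of the two sides at ωB97X-D/6-311+G(d,p)//B3LYP-D3(BJ)/def2-SVP in the gas phase that comes to -105.7 kcal/mol.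

Same functional, other basis set. Here I read off a 23.8 kcal/mol barrier in electronic energy above the separated molecules at ωB97X-D/def2-TZVP//B3LYP-D3(BJ)/def2-SVP in the gas phase. Set against B3LYP-D3(BJ)/def2-SVP, ωB97X-D/def2-TZVP//B3LYP-D3(BJ)/def2-SVP raises the barrier, counted from the separated molecules, by 6.3 kcal/mol, both in electronic energy in the gas phase. The overall step carries a reaction energy in electronic energy between the separate, relaxed molecules of the two sides at ωB97X-D/def2-TZVP//B3LYP-D3(BJ)/def2-SVP in the gas phase that comes to -105.7 kcal/mol.

A third functional remains. Its single point comes out with a 20.8 kcal/mol barrier in electronic energy above the separated molecules at ωB97M-V/def2-TZVP//B3LYP-D3(BJ)/def2-SVP in the gas phase. Set against B3LYP-D3(BJ)/def2-SVP, ωB97M-V/def2-TZVP//B3LYP-D3(BJ)/def2-SVP raises the barrier, counted from the separated molecules, by 3.3 kcal/mol, both in electronic energy in the gas phase. I close the list with a reaction energy in electronic energy between the separate, relaxed molecules of the two sides at ωB97M-V/def2-TZVP//B3LYP-D3(BJ)/def2-SVP in the gas phase that comes to -106.2 kcal/mol.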